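On and next to the reacting atoms of `C[N+:2](=[CH2:1])[N-:5]C(=O)C(F)(F)F.Br[C:3]#[CH:9]>>C[N:2]1[CH2:1][C:3](Br)=[CH:9][N:5]1C(=O)C(F)(F)F`, a methyl group sits on N2, the carbonyl carbon of a trifluoroacetyl group on N5, a bromine atom on C3 and a hydrogen on C9, and C1 is a methylene end. The step drawn here, read from left to right, is a 1,3-dipolar cycloaddition of an azomethine imine to an alkyne. The azomethine imine is drawn with a formal positive charge on N2, which is double-bonded to C1, and a formal negative charge on N5, which is single-bonded to N2. The alkyne is drawn with a triple bond between C3 and C9. Two bonds form: C1-C3 joins the methylene end to the carbon that bears bromine, and N5-C9 joins the negatively charged nitrogen to the carbon that bears hydrogen. C1-N2 drops to a single bond. C3-C9 is a double bond in the product `C[N:2]1[CH2:1][C:3](Br)=[CH:9][N:5]1C(=O)C(F)(F)F`, and neither nitrogen carries a formal charge there. The ring of the product has five members, in the sequence N2, C1, C3, C9, N5. A barrier is counted from the separated molecules; every barrier here is an electronic energy at B3LYP-D3(BJ)/def2-SVP; the geometries are those optimised in the gas phase, and a solvent model enters by single-point energies on them. For this step a barrier of 6.4 kcal/mol in the gas phase stands beside one of 10.4 kcal/mol in a conductor-like polarizable continuum model of acetonitrile, a shift of +4.0 kcal/mol with the change of medium. Looking at all 187 counted steps of this class, the shift of the barrier has +3.1 kcal/mol as its median and +1.7 kcal/mol to +5.7 kcal/mol as the span of eight in ten; this step, itself counted, lies within that span. As for a further step of this class, add 3.1 kcal/mol to the value in the gas phase, and the result estimates that step's barrier in the conductor-like model of acetonitrile, plus or minus 2.6 kcal/mol (so far does the span reach from its median); the margin tells how well the one medium's barrier can stand in for the other's, nothing on the continuum model's accuracy; with 2.6 kcal/mol of margin on 3.1 kcal/mol, eight cases of ten share the sign of the shift, while its size runs from +1.7 kcal/mol to +5.7 kcal/mol. Taking this step as the case, 6.4 kcal/mol plus 3.1 kcal/mol is 9.5 kcal/mol; computed in the conductor-like model of acetonitrile, the barrier is 10.4 kcal/mol; the gap, 0.9 kcal/mol, lies inside the margin; the barrier in the gas phase, left as it is, lies 4.0 kcal/mol from the value computed in the conductor-like model of acetonitrile.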